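`C1CCC(/[CH:4]=[CH:8]\[CH2:6][O:7][C:2]#[N:1])C1>>C1CCC([C@@H:4]([N:1]=[C:2]=[O:7])[CH:8]=[CH2:6])C1`

`Clc1ccccc1/[CH:4]=[CH:8]\[CH2:6][O:7][C:2]#[N:1]>>Clc1ccccc1[C@H:4]([N:1]=[C:2]=[O:7])[CH:8]=[CH2:6]`

The two reactions drawn here belong to one class: read from left to right, each is a [3,3]-sigmatropic rearrangement of an allylic cyanate or thiocyanate to an isocyanate or isothiocyanate.

The one change between the two structures is the group on C4: a cyclopentyl ring in the cyclopentyl member, and a benzene ring bearing chlorine on the carbon next to its point of attachment in the 2-chlorophenyl member. The rest of the drawing is shared. Each reactant is an allylic cyanate. C4 is double-bonded to C8, C8 is joined to the methylene carbon C6, and C6 holds O7. O7 is bonded to the cyano carbon C2, which carries N1 by a triple bond. In both members, N1-C4 forms and O7-C6 breaks in the same step. The six atoms N1, C2, O7, C6, C8 and C4 make up the ring of the transition state. C8-C4 drops to a single bond, C6-C8 rises to a double bond, C2-O7 rises to a double bond, and N1-C2 goes from triple to double. The changed group therefore sits directly on an atom that gains a bond. Each product is an isocyanate: C4 holds a hydrogen, the group, N1 and a vinyl group made up of C8 and C6.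

A gap is called only where it is larger than 1.0 kcal/mol; both levels use one set of geometries, optimised at B3LYP-D3(BJ)/def2-SVP; the kind of energy and the medium stay the same throughout: electronic energy, in the gas phase; the two barriers have the same kind of zero: the reactant at its lowest located minimum.

The cyclopentyl member comes to a barrier of 15.0 kcal/mol at B3LYP-D3(BJ)/def2-SVP, the 2-chlorophenyl member to one of 17.8 kcal/mol; the gap is 2.8 kcal/mol, and the lower barrier is the cyclopentyl member's.

For the cyclopentyl member the barrier at B3LYP-D3(BJ)/def2-TZVP is 12.7 kcal/mol, for the 2-chlorophenyl member it is 15.9 kcal/mol: the cyclopentyl member has the lower barrier, by 3.2 kcal/mol.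

Between B3LYP-D3(BJ)/def2-SVP and B3LYP-D3(BJ)/def2-TZVP the two barriers move by -2.3 kcal/mol (the cyclopentyl member) and -1.9 kcal/mol (the 2-chlorophenyl member); taken as the 2-chlorophenyl member's barrier less the cyclopentyl member's, the gap is +2.8 kcal/mol at B3LYP-D3(BJ)/def2-SVP and +3.2 kcal/mol at B3LYP-D3(BJ)/def2-TZVP, a move of 0.4 kcal/mol.

For the 206 pairs counted in this class, which 148 reactions make up, a single barrier moves by a median of 2.0 kcal/mol, the gap of a pair by a median of 0.4 kcal/mol, signs left aside; eight of ten gaps stay within 0.7 kcal/mol; counted over the 141 pairs whose gap is called at B3LYP-D3(BJ)/def2-SVP: the same order at B3LYP-D3(BJ)/def2-TZVP in 134, the other order in none, too close to call in 7; the count takes in this pair too.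

Turning to a further pair of the class, the gap at B3LYP-D3(BJ)/def2-TZVP is usually found within 0.7 kcal/mol of the gap at B3LYP-D3(BJ)/def2-SVP; against a gap's 0.4 kcal/mol, a barrier's own median move is 2.0 kcal/mol: twice as much or more; these numbers are on the change of level alone, not on how true either level is.

This pair's gap moves by 0.4 kcal/mol, within the allowance of 0.7 kcal/mol; the order of the two holds, with the cyclopentyl member the lower at B3LYP-D3(BJ)/def2-SVP as at B3LYP-D3(BJ)/def2-TZVP.

How often such an estimate holds was counted on some computed cases of the class; for further cases it may hold less often.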